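`CC[S@:3](=O)c1cc(F)cc(F)c1.C[C:5](=[O:1])[O:6][OH:2]`

Sulfur S3 carries an ethyl group, one oxygen and a phenyl ring with two fluorine atoms. In the peracid, O2 bears H2 and is bonded to O6, and O6 sits on C5, which carries a methyl group and the double-bonded O1. Drawn out, the step is `CC[S@:3](=O)c1cc(F)cc(F)c1.C[C:5](=[O:1])[O:6][OH:2]>>CC[S@:3](=O)(c1cc(F)cc(F)c1)=[O:2].C[C:5]([OH:1])=[O:6]`. As drawn, from left to right, this step is an oxidation of a sulfoxide to a sulfone by a peracid. Comparing the two sides, S3-O2 forms and H2-O1 forms, while O2-O6 breaks and O2-H2 breaks.

The forecaster pictured one concerted oxygen transfer, with the sulfur lone pair pushing into the weak O2-O6 bond and H2 crossing to O1. The forecaster reasoned that the oxidised sulfur would hold its lone pair tightly. It thought the two fluorines would make that sulfur a poorer nucleophile. It expected the missing solvent to raise the barrier as well. The forecaster expected a barrier somewhat above that for oxidising a sulfide with the same peracid. The forecaster expected the reaction to release a great deal of energy, since a strong sulfur-oxygen bond would replace a weak oxygen-oxygen bond. It reasoned, mistakenly, that this second oxidation of sulfur would release somewhat less than the first, though oxidising a sulfoxide generally releases more energy than oxidising a sulfide.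

Energies are given in electronic energy at ωB97M-V/def2-TZVP//B3LYP-D3(BJ)/def2-SVP in the gas phase, unless something else is named, and a barrier is counted from the separated molecules. The calculation places the saddle point at a barrier of 19.0 kcal/mol in electronic energy above the separated molecules at ωB97M-V/def2-TZVP//B3LYP-D3(BJ)/def2-SVP in the gas phase. The blind forecast of 18.0 kcal/mol for the barrier in electronic energy above the separated molecules at ωB97M-V/def2-TZVP//B3LYP-D3(BJ)/def2-SVP in the gas phase was 1.0 kcal/mol too low, which counts as a hit.

That is the bare electronic figure. Zero-point energy comes first, as a barrier of 18.8 kcal/mol in electronic energy with zero-point energy above the separated molecules at ωB97M-V/def2-TZVP//B3LYP-D3(BJ)/def2-SVP in the gas phase. Enthalpy enters as a barrier of 19.0 kcal/mol in enthalpy above the separated molecules at ωB97M-V/def2-TZVP//B3LYP-D3(BJ)/def2-SVP in the gas phase. Free energy brings a barrier of 29.8 kcal/mol in free energy (harmonic, 1 atm) above the separated molecules at ωB97M-V/def2-TZVP//B3LYP-D3(BJ)/def2-SVP in the gas phase. The treatment of low modes after Grimme gives each vibration an entropy between that of a harmonic oscillator and that of a free rotor, closer to the rotor the softer the vibration, while zero-point energy and enthalpy stay harmonic. That treatment gives a barrier of 31.7 kcal/mol in free energy (low modes after Grimme, 1 atm) above the separated molecules at ωB97M-V/def2-TZVP//B3LYP-D3(BJ)/def2-SVP in the gas phase. Changing the standard state brings a barrier of 27.9 kcal/mol in free energy (harmonic, 1 M) above the separated molecules at ωB97M-V/def2-TZVP//B3LYP-D3(BJ)/def2-SVP in the gas phase. With both changes the figure is a barrier of 29.8 kcal/mol in free energy (low modes after Grimme, 1 M) above the separated molecules at ωB97M-V/def2-TZVP//B3LYP-D3(BJ)/def2-SVP in the gas phase.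

The two partners can also sit together before they react. From there the calculation has a barrier of 22.8 kcal/mol in electronic energy above the complex of the two partners at ωB97M-V/def2-TZVP//B3LYP-D3(BJ)/def2-SVP in the gas phase. The same start gives a barrier of 21.8 kcal/mol in free energy (low modes after Grimme, 1 atm) above the complex of the two partners at ωB97M-V/def2-TZVP//B3LYP-D3(BJ)/def2-SVP in the gas phase. The geometry calculation has its own gap between the two zeros. Counted from the complex of the two partners the barrier in electronic energy at B3LYP-D3(BJ)/def2-SVP in the gas phase is 7.7 kcal/mol higher than counted from the separated molecules. The depth of the complex is no sharp number here: in a double-zeta basis close partners borrow each other's basis functions, and that lowers both the complex and the transition state by a few kcal/mol against the separated molecules.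

Now to where the step leads. The step ends in a -69.3 kcal/mol reaction energy in electronic energy between the separate, relaxed molecules of the two sides at ωB97M-V/def2-TZVP//B3LYP-D3(BJ)/def2-SVP in the gas phase. The blind forecast of -52.0 kcal/mol for the reaction energy in electronic energy between the separate, relaxed molecules of the two sides at ωB97M-V/def2-TZVP//B3LYP-D3(BJ)/def2-SVP in the gas phase was 17.3 kcal/mol too high. The path has a -75.8 kcal/mol reaction energy in electronic energy between the minima at the two ends of the path at ωB97M-V/def2-TZVP//B3LYP-D3(BJ)/def2-SVP in the gas phase. The geometry calculation has a -60.9 kcal/mol reaction energy in electronic energy between the minima at the two ends of the path at B3LYP-D3(BJ)/def2-SVP in the gas phase.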